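Let us start with what is drawn on the board, `Cl[C:8]([CH2:5][O:7][CH:6]=[CH2:4])=[CH2:3]`. A chlorine sits on C8, the middle carbon of the allyl part, between the methylene C5 and the terminal methylene C3. The oxygen O7 joins C5 to the vinyl group made of C6 and C4, and that vinyl group carries only hydrogens. Going to `Cl[C:8](=[CH2:5])[CH2:3][CH2:4][CH:6]=[O:7]`, C4-C3 forms and O7-C5 breaks. C6-O7 rises to a double bond, and so does C5-C8. C4-C6 drops to a single bond, and C8-C3 does likewise. The reacting atoms make a ring of six, and the transition state we discuss is the chair.

What would one expect from the structures alone? The forecaster reasoned that a chlorine on the central allyl carbon should do next to nothing for the delocalized allyl fragment, and it thought that the barrier should stay close to the parent ether's or a touch above. The forecaster argued that the vinyl end has no donor that could speed bond formation. For the reaction energy, the forecaster reasoned that the trade of an enol ether for an aldehyde should pay well, while the two chloroalkenes should be about equally stable.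

Now we need a convention: what follows is electronic energy at ωB97M-V/def2-TZVP on geometries from B3LYP-D3(BJ)/def2-SVP in the gas phase wherever nothing else is named, with each barrier counted from the reactant at its lowest located minimum. At this level the chair saddle point stands at a barrier of 33.2 kcal/mol. On the height, the forecast of 29.0 kcal/mol for the barrier came out 4.2 kcal/mol too low. On the balance of the two sides, the blind forecast of -18.0 kcal/mol for the reaction energy between the separate, relaxed molecules of the two sides at ωB97M-V/def2-TZVP came out 0.7 kcal/mol too high, which counts as a hit.

Next, the kind of energy. Zero-point energy is the vibrational energy that a molecule keeps even at absolute zero. At this level, going from electronic energy to electronic energy with zero-point energy lowers the barrier by 1.3 kcal/mol. Enthalpy adds the thermal energy content. Here going from electronic energy to enthalpy lowers the barrier by 1.8 kcal/mol. Free energy brings in the entropy term as well. The calculation says that going from electronic energy to free energy (harmonic, 1 atm) moves the barrier by 0.3 kcal/mol, which counts as about the same. In the treatment of low modes after Grimme, the entropy of each vibration is a blend of a harmonic oscillator's and a free rotor's, with more rotor the softer the vibration. With it the calculation gives a barrier of 32.7 kcal/mol in free energy (low modes after Grimme, 1 atm) above the reactant at its lowest located minimum at ωB97M-V/def2-TZVP//B3LYP-D3(BJ)/def2-SVP in the gas phase.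

Second choice, the starting point. For the same saddle point the calculation also gives a barrier of 30.6 kcal/mol in electronic energy above the minimum at the reactant end of the path at ωB97M-V/def2-TZVP//B3LYP-D3(BJ)/def2-SVP in the gas phase.

Third choice, the level of theory: on this one geometry the barrier in electronic energy above the reactant at its lowest located minimum comes to 28.9 kcal/mol at B3LYP-D3(BJ)/def2-SVP, 35.7 kcal/mol at M06-2X/def2-SVP, 31.2 kcal/mol at PBE0-D3(BJ)/def2-SVP, 35.0 kcal/mol at ωB97M-V/def2-SVP and 33.2 kcal/mol at ωB97M-V/def2-TZVP. Lastly the medium, where the model says that going from the gas phase to a conductor-like polarizable continuum model of acetonitrile at B3LYP-D3(BJ)/def2-SVP lowers the barrier by 2.0 kcal/mol.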